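Given `C[NH:9][CH:2](O)[N:8]1C[C:1]1(C)O>>C[NH:9][C:1](C)(O)C/[N:8]=[CH:2]\O`, with C1-N9 to make and C1-N8 and C2-N9 to break, how far does the barrier of this step move between two kinds of calculation, and what does that allow for on a next step of its class?

In this step, as in every member of its class, a carbon-nitrogen bond forms, two carbon-nitrogen bonds break and a carbon-nitrogen single bond becomes a double bond; the members are steps that start from one molecule, all from a public data set and recomputed here. The sorting looks at the changing bonds and at which of them share an atom, at nothing beyond in the molecule; the members hold up to 10 non-hydrogen atoms.

The reactant holds a three-membered ring of N8, C1 and a methylene carbon. C1 is the ring carbon that bears a methyl group and a hydroxyl group. Outside the ring N8 is bonded to C2, and C2 bears a hydrogen and a hydroxyl group and links N8 to N9. N9 bears a methyl group and a hydrogen. N9 and C1 are not bonded in the reactant, and C2 and N8 lie between them. In the step C1-N9 forms, C2-N9 breaks, C1-N8 breaks, which opens the ring, and C2-N8 rises to a double bond. At the saddle point the reacting atoms C1, N9, C2 and N8 form a ring of four atoms. The product is an open chain in which the four neighbours of C1 are N9, the methyl group, the hydroxyl group and the methylene carbon. N8 now bears the methylene carbon and the double bond to C2, and C2 has lost N9.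

Geometries from B3LYP-D3(BJ)/def2-SVP; on them electronic energies in the gas phase, barriers from the minimum at the reactant end of the path. 44.2 kcal/mol at B3LYP-D3(BJ)/def2-SVP, 45.9 kcal/mol at ωB97M-V/def2-TZVP: this step's barrier moves by +1.7 kcal/mol between the two. That move has a median of +0.1 kcal/mol in its class (162 steps computed alike) and runs from -2.4 kcal/mol to +4.5 kcal/mol in eight of ten: this step lies inside that span. The class's median move is small, +0.1 kcal/mol, so it is the allowance that counts; for a next step computed alike expect the barrier at ωB97M-V/def2-TZVP within 4.4 kcal/mol of its barrier at B3LYP-D3(BJ)/def2-SVP plus the class's median: in the class itself that held for eight of ten or more of the steps. Left as it stands, this step's 44.2 kcal/mol at B3LYP-D3(BJ)/def2-SVP lies 1.7 kcal/mol from its barrier at ωB97M-V/def2-TZVP; the sum with the median, 44.3 kcal/mol, is 1.6 kcal/mol off, within the allowance. This step belongs to the 162 steps counted.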